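`Fc1cccc([C:5]2=[CH:2][CH2:7][C:8](=[O:6])[CH2:1]2)c1`

Let us start with the bonds on the board. C7-C8 and C1-C8 break, and these are the two bonds that hold C8 in the five-membered ring of `[O:6]=[C:8]1[CH2:7][CH:2]=[C:5](c2cccc(F)c2)[CH2:1]1`. C8 leaves with O6 as carbon monoxide, `[C-:8]#[O+:6]`, and C8-O6 goes from the double bond as drawn to the triple bond of that molecule. What stays behind is an open chain of four carbons, C1, C5, C2 and C7, with the meta-fluorophenyl group on C5. In that chain C7-C2 rises to a double bond, C5-C1 rises to a double bond, and C2-C5 drops to a single bond, which leaves us with the diene `C=CC(=C)c1cccc(F)c1`.

We draw one saddle point for this step. How high does it stand? And when one of us says "the barrier" of this step, which number is meant: which kind of energy, counted from which point on the path?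

We need a common convention before we quote anything: energies are given in electronic energy at ωB97M-V/def2-TZVP//B3LYP-D3(BJ)/def2-SVP in the gas phase, unless something else is named, and a barrier is counted from the reactant at its lowest located minimum. On that footing, the calculation gives this extrusion a barrier in electronic energy above the reactant at its lowest located minimum at ωB97M-V/def2-TZVP//B3LYP-D3(BJ)/def2-SVP in the gas phase that comes to 56.3 kcal/mol.

Now we keep the saddle point and the reactant as they are and walk through the kinds of energy, one at a time. We begin with the vibrations at their zero point, and here the step has a barrier in electronic energy with zero-point energy above the reactant at its lowest located minimum at ωB97M-V/def2-TZVP//B3LYP-D3(BJ)/def2-SVP in the gas phase that comes to 53.8 kcal/mol. Enthalpy is the next kind on our board, and for it we write down a barrier in enthalpy above the reactant at its lowest located minimum at ωB97M-V/def2-TZVP//B3LYP-D3(BJ)/def2-SVP in the gas phase that comes to 54.2 kcal/mol.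

The free energy of activation is the difference in Gibbs free energy between the saddle point and the reactant, the quantity that enters the rate constant of the step.

With harmonic vibrations throughout, this step carries a barrier in free energy (harmonic, 1 atm) above the reactant at its lowest located minimum at ωB97M-V/def2-TZVP//B3LYP-D3(BJ)/def2-SVP in the gas phase that comes to 53.5 kcal/mol. Seen as a shift from where we began, going from electronic energy to free energy (harmonic, 1 atm) at B3LYP-D3(BJ)/def2-SVP in the gas phase lowers the barrier, counted from the reactant at its lowest located minimum, by 2.7 kcal/mol. What happens when we treat the low modes differently? Here the step has a barrier in free energy (low modes after Grimme, 1 atm) above the reactant at its lowest located minimum at ωB97M-V/def2-TZVP//B3LYP-D3(BJ)/def2-SVP in the gas phase that comes to 53.5 kcal/mol. And the standard state? For the harmonic vibrations we now write a barrier in free energy (harmonic, 1 M) above the reactant at its lowest located minimum at ωB97M-V/def2-TZVP//B3LYP-D3(BJ)/def2-SVP in the gas phase that comes to 53.5 kcal/mol. The low modes treated the other way go on the board as a barrier in free energy (low modes after Grimme, 1 M) above the reactant at its lowest located minimum at ωB97M-V/def2-TZVP//B3LYP-D3(BJ)/def2-SVP in the gas phase that comes to 53.5 kcal/mol.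

One question remains: from where do we count? Up to here every count has started at the reactant at its lowest located minimum. The path offers a second starting point of its own, at its reactant end. Counted from there, the step has a barrier in electronic energy above the minimum at the reactant end of the path at ωB97M-V/def2-TZVP//B3LYP-D3(BJ)/def2-SVP in the gas phase that comes to 56.2 kcal/mol.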